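Look at what sits on the reacting atoms in `C[C:4](C)=[N+:8]=[N-:5].CC(C)(C)C[C:9]#[CH:1]>>CC(C)(C)C[C:9]1=[CH:1][C:4](C)(C)[N:8]=[N:5]1`. C4 carries two methyl groups and no hydrogen, and it is joined to N8, which in turn is joined to the terminal N5. In the other partner, C1 is the end of the triple bond and bears one hydrogen, while C9 bears a methylene group, and that methylene carries a tert-butyl group. What must change? C4-C1 and N5-C9 form, C4-N8 drops to a single bond, and C1-C9 drops to a double bond. The product is a ring of five atoms.

The step drawn here, read from left to right, is a 1,3-dipolar cycloaddition of a diazo compound to an alkyne.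

What would you expect from the structures alone? The forecaster judged the alkyne unactivated, and it expected no strong orbital match. The forecaster reasoned that the two methyl groups on C4 should make the dipole a better nucleophile. The forecaster concluded that the barrier should be that of a diazo compound adding to a simple alkyne, somewhat lowered by those methyl groups. And the energy of the whole step? The forecaster reasoned that two pi bonds would be traded for two sigma bonds, and it expected the reaction to be strongly downhill.

How high is the climb, then? Unless something else is named, barriers are counted from the separated molecules and given in electronic energy, in the gas phase, at ωB97M-V/def2-TZVP//B3LYP-D3(BJ)/def2-SVP. The calculation finds a barrier of 12.6 kcal/mol at ωB97M-V/def2-TZVP//B3LYP-D3(BJ)/def2-SVP in the gas phase, in electronic energy, above the separated molecules. On the height of that climb, the blind forecast of 18.0 kcal/mol for the barrier in electronic energy above the separated molecules at ωB97M-V/def2-TZVP//B3LYP-D3(BJ)/def2-SVP in the gas phase came out 5.4 kcal/mol too high.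

Which kind of energy do you mean when you say barrier? Start from the bare electronic energy you have just seen. Zero-point energy is the vibrational energy that a molecule keeps even at absolute zero. Include that term and you reach a barrier of 13.4 kcal/mol at ωB97M-V/def2-TZVP//B3LYP-D3(BJ)/def2-SVP in the gas phase, in electronic energy with zero-point energy, above the separated molecules. Enthalpy comes next, with a barrier of 13.0 kcal/mol at ωB97M-V/def2-TZVP//B3LYP-D3(BJ)/def2-SVP in the gas phase, in enthalpy, above the separated molecules. What about free energy? Here you meet a barrier of 25.4 kcal/mol at ωB97M-V/def2-TZVP//B3LYP-D3(BJ)/def2-SVP in the gas phase, in free energy (harmonic, 1 atm), above the separated molecules. Change the treatment of the low modes and you have a barrier of 26.4 kcal/mol at ωB97M-V/def2-TZVP//B3LYP-D3(BJ)/def2-SVP in the gas phase, in free energy (low modes after Grimme, 1 atm), above the separated molecules. Move to the other standard state and you find a barrier of 23.5 kcal/mol at ωB97M-V/def2-TZVP//B3LYP-D3(BJ)/def2-SVP in the gas phase, in free energy (harmonic, 1 M), above the separated molecules. The same move, with the low modes treated as just described, leaves you at a barrier of 24.5 kcal/mol at ωB97M-V/def2-TZVP//B3LYP-D3(BJ)/def2-SVP in the gas phase, in free energy (low modes after Grimme, 1 M), above the separated molecules.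

Now keep the structures and change the method. With the saddle point and the minima on both sides kept as optimised at B3LYP-D3(BJ)/def2-SVP, the barrier in electronic energy above the separated molecules in the gas phase comes to 9.9 kcal/mol at B3LYP-D3(BJ)/def2-SVP, 15.2 kcal/mol at B3LYP/6-31G(d), 13.3 kcal/mol at ωB97X-D/6-311+G(d,p) and 12.6 kcal/mol at ωB97M-V/def2-TZVP. Take the method of the geometries as your reference. Going from B3LYP-D3(BJ)/def2-SVP to B3LYP/6-31G(d)//B3LYP-D3(BJ)/def2-SVP, in electronic energy in the gas phase, raises the barrier, counted from the separated molecules, by 5.3 kcal/mol. Likewise, going from B3LYP-D3(BJ)/def2-SVP to ωB97X-D/6-311+G(d,p)//B3LYP-D3(BJ)/def2-SVP, in electronic energy in the gas phase, raises the barrier, counted from the separated molecules, by 3.4 kcal/mol.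

Where does the step lead? The step has a reaction energy of -59.6 kcal/mol at ωB97M-V/def2-TZVP//B3LYP-D3(BJ)/def2-SVP in the gas phase, in electronic energy, between the separate, relaxed molecules of the two sides. The blind forecast of -50.0 kcal/mol for the reaction energy in electronic energy between the separate, relaxed molecules of the two sides at ωB97M-V/def2-TZVP//B3LYP-D3(BJ)/def2-SVP in the gas phase came out 9.6 kcal/mol too high. The path has a reaction energy of -52.3 kcal/mol at ωB97M-V/def2-TZVP//B3LYP-D3(BJ)/def2-SVP in the gas phase, in electronic energy, between the minima at the two ends of the path. The same path has a reaction energy of -46.8 kcal/mol at B3LYP-D3(BJ)/def2-SVP in the gas phase, in electronic energy, between the minima at the two ends of the path.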